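`O=C[C:4]([CH:5]=[CH2:2])=[CH2:9].Fc1cc(F)cc(C[CH:1]=[O:6])c1`

We begin at the board with the ring of six reacting atoms: C2, C5, C4, C9, O6 and C1. Here is the reaction as drawn: `O=C[C:4]([CH:5]=[CH2:2])=[CH2:9].Fc1cc(F)cc(C[CH:1]=[O:6])c1>>O=C[C:4]1=[CH:5][CH2:2][C@@H:1](Cc2cc(F)cc(F)c2)[O:6][CH2:9]1`. The step drawn here, read from left to right, is a hetero-Diels-Alder reaction of a diene with a heterodienophile. C2 and C9 are the two methylene ends of the diene, with C5 and C4 between them, and C4 carries the formyl group. C1 and O6 are the carbon and oxygen of the aldehyde group in the other molecule, and C1 also bears a difluorobenzyl group. Going round the ring, C2-C1 is a new bond and C9-O6 is a new bond. C2-C5 drops to a single bond, C4-C9 drops to a single bond, C1-O6 drops to a single bond, and C5-C4 rises to a double bond. The saddle point in the calculation has the endo shape.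

So what do we mean when we say the barrier of this step? How high is it, and from where do we count it? What happens to the number at other levels on the same geometries, and in another medium?

We write one line on the board before any energy: the setting, unless another is named: electronic energy, ωB97M-V/def2-TZVP//B3LYP-D3(BJ)/def2-SVP, the gas phase, with a barrier measured from the separated molecules. In the calculation this saddle point carries an 18.6 kcal/mol barrier above the separated molecules, in electronic energy at ωB97M-V/def2-TZVP//B3LYP-D3(BJ)/def2-SVP in the gas phase. The two partners also form a complex at the reactant end of the path, and that minimum is a starting point of its own. Counted from there, the same saddle point carries a 24.8 kcal/mol barrier above the complex of the two partners, in electronic energy at ωB97M-V/def2-TZVP//B3LYP-D3(BJ)/def2-SVP in the gas phase. How far apart do the two zeros lie? Counted from the complex of the two partners the barrier in electronic energy at B3LYP-D3(BJ)/def2-SVP in the gas phase is 8.6 kcal/mol higher than counted from the separated molecules. Keep basis-set superposition in mind: with a double-zeta basis, partners that sit close use each other's basis functions, so the complex and the saddle point both come out a few kcal/mol too low relative to the separated molecules.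

Now we hold the geometries fixed and change the level alone. On the geometries optimised at B3LYP-D3(BJ)/def2-SVP, the saddle point's and those of the minima on both sides, the barrier in electronic energy above the separated molecules in the gas phase comes to 11.9 kcal/mol at B3LYP-D3(BJ)/def2-SVP, 16.2 kcal/mol at M06-2X/6-311+G(d,p), 10.3 kcal/mol at PBE0-D3(BJ)/def2-SVP, 13.9 kcal/mol at PBE0-D3(BJ)/def2-TZVP and 18.6 kcal/mol at ωB97M-V/def2-TZVP. Each shift is read against the level of the geometries. Take the first comparison: in electronic energy in the gas phase, the change from B3LYP-D3(BJ)/def2-SVP to M06-2X/6-311+G(d,p)//B3LYP-D3(BJ)/def2-SVP raises the barrier, counted from the separated molecules, by 4.3 kcal/mol. Next on the board, in electronic energy in the gas phase, the change from B3LYP-D3(BJ)/def2-SVP to PBE0-D3(BJ)/def2-SVP//B3LYP-D3(BJ)/def2-SVP lowers the barrier, counted from the separated molecules, by 1.6 kcal/mol. Then, in electronic energy in the gas phase, the change from B3LYP-D3(BJ)/def2-SVP to PBE0-D3(BJ)/def2-TZVP//B3LYP-D3(BJ)/def2-SVP raises the barrier, counted from the separated molecules, by 2.0 kcal/mol.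

The medium comes last, with the level of the geometries kept. On this line of the board, at B3LYP-D3(BJ)/def2-SVP, in electronic energy, a conductor-like polarizable continuum model of acetonitrile in place of the gas phase raises the barrier, counted from the separated molecules, by 1.9 kcal/mol. Beside it, at B3LYP-D3(BJ)/def2-SVP, in electronic energy, the SMD (solvation model based on density) continuum model of acetonitrile in place of the gas phase raises the barrier, counted from the separated molecules, by 1.5 kcal/mol. Under those two, at B3LYP-D3(BJ)/def2-SVP, in electronic energy, the SMD (solvation model based on density) continuum model of toluene in place of the gas phase raises the barrier, counted from the separated molecules, by 1.1 kcal/mol.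

Where does the step lead, with the ring of `O=CC1=CC[C@@H](Cc2cc(F)cc(F)c2)OC1` closed? The step shows a reaction energy of -19.4 kcal/mol between the minima at the two ends of the path, in electronic energy at ωB97M-V/def2-TZVP//B3LYP-D3(BJ)/def2-SVP in the gas phase. The calculation gives a reaction energy of -18.3 kcal/mol between the minima at the two ends of the path, in electronic energy at B3LYP-D3(BJ)/def2-SVP in the gas phase.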